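`CC(=O)[N:8]=[S@@:5](C#N)[CH2:1][C:6](C)=[CH2:3]`

The bonds at issue are C3-N8 and C1-S5, in the step drawn as `CC(=O)[N:8]=[S@@:5](C#N)[CH2:1][C:6](C)=[CH2:3]>>CC(=O)[N:8]([CH2:3][C:6](C)=[CH2:1])[S:5]C#N`. Reading the two sides against each other, C3-N8 forms and C1-S5 breaks. In the reactant, C1 is a methylene group bound to sulfur, C6 carries a methyl group, and C3 is the terminal methylene of the carbon-carbon double bond. The nitrogen N8 bears an acetyl group and is doubly bound to S5, which also holds a cyano group. In the product, N8 is singly bound to S5 and carries C3, while C3-C6 drops to a single bond and C6-C1 rises to a double bond. As drawn, from left to right, this step is a [2,3] rearrangement of an allyl sulfilimine to an N-allyl sulfenamide.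

The saddle point and the minima on both sides were optimised at B3LYP-D3(BJ)/def2-SVP; each other level discussed here is a single point on those geometries. The discussion concerns this one saddle point. How high does it stand above the reactant, and how far does that figure differ when the energy is taken at another level? What becomes of the reaction energy at those levels? The setting, unless another is named: electronic energy, B3LYP-D3(BJ)/def2-SVP, the gas phase, with a barrier measured from the reactant at its lowest located minimum.

One of the other levels differs from the geometry's own in the basis set alone: going from B3LYP-D3(BJ)/def2-SVP to B3LYP-D3(BJ)/6-31G(d)//B3LYP-D3(BJ)/def2-SVP, in electronic energy in the gas phase, moves the barrier, counted from the reactant at its lowest located minimum, by 0.3 kcal/mol: the two values count as about the same. Three further levels share one basis set and differ from each other in their functionals. In the case of the first of these, going from B3LYP-D3(BJ)/def2-SVP to M06-2X/def2-TZVP//B3LYP-D3(BJ)/def2-SVP, in electronic energy in the gas phase, raises the barrier, counted from the reactant at its lowest located minimum, by 8.5 kcal/mol. For the second, going from B3LYP-D3(BJ)/def2-SVP to PBE0-D3(BJ)/def2-TZVP//B3LYP-D3(BJ)/def2-SVP, in electronic energy in the gas phase, raises the barrier, counted from the reactant at its lowest located minimum, by 6.7 kcal/mol. For the third, going from B3LYP-D3(BJ)/def2-SVP to ωB97M-V/def2-TZVP//B3LYP-D3(BJ)/def2-SVP, in electronic energy in the gas phase, raises the barrier, counted from the reactant at its lowest located minimum, by 10.2 kcal/mol. What, then, are the barriers themselves? With the saddle point and the minima on both sides kept as optimised at B3LYP-D3(BJ)/def2-SVP, the barrier in electronic energy above the reactant at its lowest located minimum in the gas phase comes to 8.5 kcal/mol at B3LYP-D3(BJ)/def2-SVP, 8.8 kcal/mol at B3LYP-D3(BJ)/6-31G(d), 17.0 kcal/mol at M06-2X/def2-TZVP, 15.2 kcal/mol at PBE0-D3(BJ)/def2-TZVP and 18.7 kcal/mol at ωB97M-V/def2-TZVP.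

Turning from the saddle point to the two end points, the calculation gives a -39.6 kcal/mol reaction energy in electronic energy between the reactant and the product, each at its lowest located minimum at B3LYP-D3(BJ)/def2-SVP in the gas phase. With the basis set changed, the corresponding figure is a -36.0 kcal/mol reaction energy in electronic energy between the reactant and the product, each at its lowest located minimum at B3LYP-D3(BJ)/6-31G(d)//B3LYP-D3(BJ)/def2-SVP in the gas phase. The three levels that share a basis set give a -34.2 kcal/mol reaction energy in electronic energy between the reactant and the product, each at its lowest located minimum at M06-2X/def2-TZVP//B3LYP-D3(BJ)/def2-SVP in the gas phase, a -30.3 kcal/mol reaction energy in electronic energy between the reactant and the product, each at its lowest located minimum at PBE0-D3(BJ)/def2-TZVP//B3LYP-D3(BJ)/def2-SVP in the gas phase and a -31.9 kcal/mol reaction energy in electronic energy between the reactant and the product, each at its lowest located minimum at ωB97M-V/def2-TZVP//B3LYP-D3(BJ)/def2-SVP in the gas phase.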